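Start with the drawing: `COc1ccc(-c2cc[c:3]([N:1]=[N+:9]=[N-:5])[n:4]c2)cc1>>COc1ccc(-c2cc[c:3]3[n:1][n:9][n:5][n:4]3c2)cc1`. The azide group hangs on C3 of a pyridine ring, and C3 is bonded directly to the ring nitrogen N4. N1 is the azide nitrogen on C3, N9 is the middle one and N5 is the far end of the chain. The methoxyphenyl group sits further round the same ring, on a carbon bonded to neither C3 nor N4. To get from left to right, N4 and N5 have to meet. N4-N5 forms, and a five-membered ring closes through C3, N1, N9, N5 and N4. No bond breaks in the drawing.

The step drawn here, read from left to right, is an azide-tetrazole ring closure.

From these structures the forecaster reasoned that the lone pair on N4 would add to N5. The forecaster expected the main cost to be bending the azide so that N5 could reach N4. The forecaster thought the azide would also give up some of its own stabilization on the way up. For the whole step the forecaster judged that the new sigma bond and the new ring would be set against the azide's lost stabilization and the cost of the fused rings. It concluded that the closed form should end up below the open azide.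

Unless something else is named, an energy here is an electronic energy at ωB97M-V/def2-TZVP on geometries from B3LYP-D3(BJ)/def2-SVP in the gas phase, and a barrier is counted from the reactant at its lowest located minimum. For the climb to the saddle point, the calculation gives a barrier of 20.0 kcal/mol in electronic energy above the reactant at its lowest located minimum at ωB97M-V/def2-TZVP//B3LYP-D3(BJ)/def2-SVP in the gas phase. The blind forecast of 24.0 kcal/mol for the barrier in electronic energy above the reactant at its lowest located minimum at ωB97M-V/def2-TZVP//B3LYP-D3(BJ)/def2-SVP in the gas phase was 4.0 kcal/mol too high.

That figure is a bare electronic energy, and a chemist will want to know what happens as other terms go on. Zero-point energy is the energy of vibration that a molecule keeps even in its lowest state. Next comes a barrier of 19.5 kcal/mol in electronic energy with zero-point energy above the reactant at its lowest located minimum at ωB97M-V/def2-TZVP//B3LYP-D3(BJ)/def2-SVP in the gas phase.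

Enthalpy is the next kind to look at. This step has a barrier of 18.9 kcal/mol in enthalpy above the reactant at its lowest located minimum at ωB97M-V/def2-TZVP//B3LYP-D3(BJ)/def2-SVP in the gas phase.

Free energy comes after that. Here the step carries a barrier of 20.4 kcal/mol in free energy (harmonic, 1 atm) above the reactant at its lowest located minimum at ωB97M-V/def2-TZVP//B3LYP-D3(BJ)/def2-SVP in the gas phase.

Then the low modes get their own treatment. That leaves a barrier of 20.1 kcal/mol in free energy (low modes after Grimme, 1 atm) above the reactant at its lowest located minimum at ωB97M-V/def2-TZVP//B3LYP-D3(BJ)/def2-SVP in the gas phase.

Last in this line comes the standard state. The step then shows a barrier of 20.4 kcal/mol in free energy (harmonic, 1 M) above the reactant at its lowest located minimum at ωB97M-V/def2-TZVP//B3LYP-D3(BJ)/def2-SVP in the gas phase.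

Now keep the structures and change the method. Keeping the structures of the saddle point and of the minima on both sides as B3LYP-D3(BJ)/def2-SVP gave them, the barrier in electronic energy above the reactant at its lowest located minimum in the gas phase is 20.5 kcal/mol at B3LYP-D3(BJ)/def2-SVP, 19.9 kcal/mol at PBE0-D3(BJ)/def2-TZVP, 21.9 kcal/mol at ωB97X-D/def2-SVP, 21.8 kcal/mol at ωB97X-D/def2-TZVP and 20.0 kcal/mol at ωB97M-V/def2-TZVP.

Solvent comes last, and two solvents are on offer. For the first, going from the gas phase to the SMD (solvation model based on density) continuum model of acetonitrile at B3LYP-D3(BJ)/def2-SVP, in electronic energy, lowers the barrier, counted from the reactant at its lowest located minimum, by 2.2 kcal/mol. For the second, going from the gas phase to the SMD (solvation model based on density) continuum model of toluene at B3LYP-D3(BJ)/def2-SVP, in electronic energy, lowers the barrier, counted from the reactant at its lowest located minimum, by 1.4 kcal/mol.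

That leaves the place where the step leads, the closed ring. The path ends with a reaction energy of -4.7 kcal/mol in electronic energy between the minima at the two ends of the path at ωB97M-V/def2-TZVP//B3LYP-D3(BJ)/def2-SVP in the gas phase. The blind forecast of -4.0 kcal/mol for the reaction energy in electronic energy between the separate, relaxed molecules of the two sides at ωB97M-V/def2-TZVP//B3LYP-D3(BJ)/def2-SVP in the gas phase was 0.7 kcal/mol too high, which counts as a hit.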